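Between which labelled atoms do bonds have to be made and broken in `C[N+:4](=[CH2:1])[C-:9](C#N)[C:6](C)=[O:8]>>C[N:4]1[CH2:1][O:8][C:6](C)=[C:9]1C#N`? As drawn, from left to right, this step is a ring closure of an acyl azomethine ylide to a 4-oxazoline. C1-O8 is the one new bond on the product side, and the drawing shows no bond gone. The reactant is an open chain with a formal plus charge on N4 and a formal minus charge on C9. N4 holds a methyl group and is double-bonded to C1, a methylene end. C9 holds a cyano group and is joined to C6, the carbonyl carbon of an acetyl group, whose oxygen is O8. The product is a neutral five-membered ring with one nitrogen and one oxygen in it. In that ring C1 stands between N4 and O8. N4-C1 drops to a single bond, and so does C6-O8. C9-C6 rises to a double bond, with a methyl group and O8 on C6, and the cyano group and N4 on C9.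

Electronic energies in the gas phase are used throughout; by reaction energy is meant the difference between the reactant and the product, each at its lowest located minimum; both levels are run on one set of geometries, from B3LYP-D3(BJ)/def2-SVP. This step's reaction energy is -3.7 kcal/mol at B3LYP/def2-SVP and -3.0 kcal/mol at B3LYP-D3(BJ)/def2-SVP; the shift is +0.7 kcal/mol. Among the 55 steps counted for this class, the shift has its median at +1.0 kcal/mol; +0.4 kcal/mol to +1.7 kcal/mol holds eight of ten; this step, one of those counted, lies inside that span. With a further step of this class in hand, its reaction energy at B3LYP/def2-SVP plus 1.0 kcal/mol stands for the one at B3LYP-D3(BJ)/def2-SVP, with a margin of 0.7 kcal/mol, that span's farthest reach from its median; it is the shift's spread that the margin measures: how near either level comes to the true value is another matter; in this class the margin exceeds half of the median shift (0.7 kcal/mol against 1.0 kcal/mol): eight of ten counted steps shift the same way, by anything from +0.4 kcal/mol to +1.7 kcal/mol, so the rule gives the direction rather than the size. Applied to this step, the rule turns -3.7 kcal/mol into -2.7 kcal/mol (plus 1.0 kcal/mol), where B3LYP-D3(BJ)/def2-SVP gives -3.0 kcal/mol; the two values lie 0.3 kcal/mol apart, inside the margin; if the 1.0 kcal/mol is left out, the gap comes to 0.7 kcal/mol.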